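`COC(=O)C[N+:8](=[CH2:9])[O-:3].C=CC[CH:7]=[CH2:4]`

Look first, all of you, at the ring of five reacting atoms at the saddle point: O3, N8, C9, C4 and C7. Here is the step as drawn: `COC(=O)C[N+:8](=[CH2:9])[O-:3].C=CC[CH:7]=[CH2:4]>>C=CC[C@@H:7]1[O:3][N:8](CC(=O)OC)[CH2:9][CH2:4]1`.

The step drawn here, read from left to right, is a 1,3-dipolar cycloaddition of a nitrone to an alkene.

What can you read off the structures? In `[CH2:9]=[N+:8]([O-:3])CC(=O)OC`, N8 carries the positive formal charge and O3 the negative one. C9 is the methylene carbon doubly bonded to N8, and N8 also bears a methylene group with the methyl ester on it. In `C=CC[CH:7]=[CH2:4]`, C4 is the terminal methylene carbon of the reacting double bond, and the allyl group stands on C7. Which bonds must change? Two new bonds form, C9-C4 and O3-C7. C9-N8 drops to a single bond, and so does C4-C7. You end at `C=CC[C@H:7]1[CH2:4][CH2:9][N:8](CC(=O)OC)[O:3]1`, with the allyl group still on C7. The saddle point for this path is the exo one, with allyl as the reference group.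

The saddle point and the minima on both sides were optimised at B3LYP-D3(BJ)/def2-SVP, and every other level is a single point on those geometries. So what is open? How high is the barrier at the geometry's own level? What do the other levels give on those structures? And how large is each shift?

One convention comes ahead of any energy: unless the sentence names something else, read every energy as electronic energy at B3LYP-D3(BJ)/def2-SVP in the gas phase and every barrier as measured from the separated molecules.

Where do you begin? With the geometry's own level, which has a barrier of 3.8 kcal/mol in electronic energy above the separated molecules at B3LYP-D3(BJ)/def2-SVP in the gas phase. The next level on your list brings a barrier of 11.8 kcal/mol in electronic energy above the separated molecules at B3LYP/6-31G(d)//B3LYP-D3(BJ)/def2-SVP in the gas phase. Three levels remain, taken one basis set after another. The first of them has a barrier of 6.9 kcal/mol in electronic energy above the separated molecules at ωB97X-D/def2-SVP//B3LYP-D3(BJ)/def2-SVP in the gas phase. The second has a barrier of 11.3 kcal/mol in electronic energy above the separated molecules at ωB97X-D/def2-TZVP//B3LYP-D3(BJ)/def2-SVP in the gas phase. The third has a barrier of 9.6 kcal/mol in electronic energy above the separated molecules at ωB97X-D/6-311+G(d,p)//B3LYP-D3(BJ)/def2-SVP in the gas phase.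

Now the other end of the step, in the same order of levels. You start with a reaction energy of -37.1 kcal/mol in electronic energy between the separate, relaxed molecules of the two sides at B3LYP-D3(BJ)/def2-SVP in the gas phase. Next comes a reaction energy of -32.8 kcal/mol in electronic energy between the separate, relaxed molecules of the two sides at B3LYP/6-31G(d)//B3LYP-D3(BJ)/def2-SVP in the gas phase. Then you have a reaction energy of -43.6 kcal/mol in electronic energy between the separate, relaxed molecules of the two sides at ωB97X-D/def2-SVP//B3LYP-D3(BJ)/def2-SVP in the gas phase. The list continues with a reaction energy of -36.5 kcal/mol in electronic energy between the separate, relaxed molecules of the two sides at ωB97X-D/def2-TZVP//B3LYP-D3(BJ)/def2-SVP in the gas phase. It closes with a reaction energy of -37.9 kcal/mol in electronic energy between the separate, relaxed molecules of the two sides at ωB97X-D/6-311+G(d,p)//B3LYP-D3(BJ)/def2-SVP in the gas phase.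

And the shifts in the barrier? Keep the order you have been using. Set against B3LYP-D3(BJ)/def2-SVP, B3LYP/6-31G(d)//B3LYP-D3(BJ)/def2-SVP raises the barrier, counted from the separated molecules, by 8.0 kcal/mol; both barriers are in electronic energy in the gas phase. For the next level on your list, set against B3LYP-D3(BJ)/def2-SVP, ωB97X-D/def2-SVP//B3LYP-D3(BJ)/def2-SVP raises the barrier, counted from the separated molecules, by 3.1 kcal/mol; both barriers are in electronic energy in the gas phase. Moving on one basis set, set against B3LYP-D3(BJ)/def2-SVP, ωB97X-D/def2-TZVP//B3LYP-D3(BJ)/def2-SVP raises the barrier, counted from the separated molecules, by 7.5 kcal/mol; both barriers are in electronic energy in the gas phase. For the remaining level, set against B3LYP-D3(BJ)/def2-SVP, ωB97X-D/6-311+G(d,p)//B3LYP-D3(BJ)/def2-SVP raises the barrier, counted from the separated molecules, by 5.8 kcal/mol; both barriers are in electronic energy in the gas phase.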